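In diazomethane, `[CH2:7]=[N+:9]=[N-:4]`, the carbon C7 carries two hydrogens and is double-bonded to N9, the central nitrogen, which bears a formal positive charge; the terminal nitrogen N4 bears a formal negative charge. In the cyanamide `CN(Cc1ccccc1)[C:1]#[N:8]`, the cyano group consists of C1 triple-bonded to N8, and C1 is bonded to an amine nitrogen that carries a methyl group and a benzyl group. The product drawn from these two molecules is `CN(Cc1ccccc1)[C:1]1=[N:8][N:4]=[N:9][CH2:7]1`. The step drawn here, read from left to right, is a 1,3-dipolar cycloaddition of a diazo compound to a nitrile. Two bonds form: C7-C1 joins the diazo carbon to the cyano carbon, and N4-N8 joins the terminal nitrogens of the two molecules. C7-N9 drops to a single bond. C1-N8, a triple bond in the cyanamide, is a double bond in the product. The product ring has five atoms, two carbons and three nitrogens. In that ring, C7 is a methylene carbon bonded to N9 and C1, C1 bears the amine nitrogen as its substituent, and N8 stands between C1 and N4. Neither N9 nor N4 bears a formal charge in the product. One set of geometries, optimised at B3LYP-D3(BJ)/def2-SVP, serves both levels; each reaction energy is taken between the separate, relaxed molecules of the two sides; electronic energies in the gas phase are used throughout. For this step the calculation gives a reaction energy of -25.3 kcal/mol at B3LYP-D3(BJ)/def2-SVP and of -27.2 kcal/mol at ωB97M-V/def2-TZVP; that is a shift of -1.9 kcal/mol. In this class, with 63 steps counted, the shift has its median at -2.8 kcal/mol; -4.2 kcal/mol to -0.4 kcal/mol holds eight of ten; this step is among those counted and lies inside that span. With a further step of this class in hand, the class's rule gives that step's reaction energy at ωB97M-V/def2-TZVP as the one at B3LYP-D3(BJ)/def2-SVP less 2.8 kcal/mol, usually to within 2.4 kcal/mol, that span's farthest reach from its median; such a margin covers the move from one level to the other and says nothing of the error left at the second. On this step: -25.3 kcal/mol less 2.8 kcal/mol gives -28.1 kcal/mol, where ωB97M-V/def2-TZVP gives -27.2 kcal/mol; the difference, 0.9 kcal/mol, is inside the margin.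

How often such an estimate holds was counted on some computed cases of the class; for further cases it may hold less often.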